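I start from the drawing: `CC[N-:7]/[N+:8](C)=[N:1]/C.COC(=O)[CH:4]=[CH2:2]>>CC[N:7]1[N:8](C)[N:1](C)[CH2:2][C@H:4]1C(=O)OC`. N7 carries an ethyl group and the formal negative charge. N8, next to it, carries a methyl group and the formal positive charge. N1 carries a methyl group as well. C4 bears the ester group. C2 is a methylene end.

The step drawn here, read from left to right, is a 1,3-dipolar cycloaddition of an azimine to an alkene.

Partner A is `CC[N-:7]/[N+:8](C)=[N:1]/C`, which bears N1, N7 and N8, and partner B is `[CH2:2]=[CH:4]C(=O)OC`, which bears C2 and C4.

Two new bonds have to form: N1-C2 and N7-C4. C2-C4 drops to a single bond. N1-N8 drops to a single bond too. The product holds a ring of five atoms: N7, N8, N1, C2 and C4. One convention goes in place before I weigh these bonds: the bond orders are of Wiberg's kind, in the IAO basis and the charges are IAO charges, at B3LYP-D3(BJ)/def2-SVP.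

What would the structures lead one to expect? The forecaster reasoned that the ester group should leave C2 as the softest, most electrophilic site. The forecaster thought C2 should also be the easier end to reach. The forecaster expected N1-C2 to run ahead of N7-C4 at the transition state. It reasoned that the bond to C4 should lag because the carbon with the ester group should take on the developing negative charge. The forecaster guessed a length for each bond, with N1-C2 the shorter. For the height, the forecaster reasoned that the barrier should hold an entropic cost in free energy on top of its electronic part. It thought the tight cyclic transition state should charge that cost.

Now I go to the saddle point. The optimised structure has 1.91 Å for N1-C2 and 2.43 Å for N7-C4 at the transition state. The forecast of 2.15 Å for N1-C2 was 0.24 Å too long. As for the partner bond, the forecast of 2.35 Å for N7-C4 was 0.08 Å too short, which counts as a hit. The product ring has N1-C2 measuring 1.46 Å at the product end of the path and N7-C4 measuring 1.50 Å.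

How far has each forming bond come? N1-C2 stands at 52% of its change in bond order at the transition state, and N7-C4 stands at 28% of its change in bond order. The two forming bonds have made 40% of their change in bond order on average. The remaining bonds of the ring carry N1-N8 with a bond order of 1.20, C2-C4 with a bond order of 1.41 and N7-N8 with a bond order of 1.38. The blind forecast that N1-C2 would be further along than N7-C4 at the transition state holds: N1-C2 is further along than N7-C4 at the transition state. Along the path N1-C2 changes before N7-C4.

Where does that place the saddle point? The transition state is early, and the path has a single stage.

Which partner gives electrons? Partner A has given up 0.16 e of charge at the transition state, and partner B has taken up 0.16 e of charge at the transition state.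

How high is the climb? Barriers are counted from the complex of the two partners; unless something else is named they are given in free energy (low modes after Grimme, 1 M), in the gas phase, at ωB97M-V/def2-TZVP//B3LYP-D3(BJ)/def2-SVP. This step's numbers are for its exo transition state. The calculation gives a barrier of 19.9 kcal/mol in free energy (low modes after Grimme, 1 M) above the complex of the two partners at ωB97M-V/def2-TZVP//B3LYP-D3(BJ)/def2-SVP in the gas phase. The blind forecast of 16.0 kcal/mol for the barrier in free energy (low modes after Grimme, 1 M) above the complex of the two partners at ωB97M-V/def2-TZVP//B3LYP-D3(BJ)/def2-SVP in the gas phase was 3.9 kcal/mol too low.

What does bending each partner cost in electronic energy? The 16.0 kcal/mol of electronic energy to distort partner A, the 10.8 kcal/mol of electronic energy to distort partner B and the electronic interaction energy of -18.9 kcal/mol between them add up to the barrier of 7.9 kcal/mol in electronic energy above the separated molecules at B3LYP-D3(BJ)/def2-SVP in the gas phase.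

Where does the step end? It closes with a reaction energy in free energy (low modes after Grimme, 1 M) between the minima at the two ends of the path at ωB97M-V/def2-TZVP//B3LYP-D3(BJ)/def2-SVP in the gas phase that comes to -19.1 kcal/mol.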